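Notes to self on this step. The forecaster's opening thought on seeing the structures was that dihydrogen would add across a carbon-carbon double bond in one four-center motion. Partner A is `[H][H]`, which bears Ha and Hb, and partner B is `NC(=O)[CH:5]=[C:8]=O`, which bears C5 and C8. Reading the drawings: the Hb-Ha bond breaks, Hb ends up on C5 and Ha on C8, two new bonds form, and C5-C8 drops to a single bond. C8 keeps its oxygen and becomes an aldehyde carbon, while C5 carries the amide group.

The forecaster reasoned that the oxygen-bearing C8 was electron-poor and wanted Ha in a hydride-like manner. It reasoned that C5 would take Hb as a proton. It expected the amide group on C5 to make that carbon less willing to accept the proton and to raise the barrier somewhat. The forecaster argued that four-center additions of dihydrogen were costly because the bond between the two hydrogens was strong and overlap at the transition state was poor. It expected the polarity of the frame to offset part of that cost. The forecaster concluded with one figure for the barrier.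

For the geometry, the forecaster expected the hydride-like transfer to C8 to be further advanced than the proton transfer to C5. It reasoned that the electron-poor carbon would engage sooner. It inferred that both new bonds would be stretched partial bonds and that the dihydrogen bond would be greatly elongated. The forecaster judged that these partial bonds would make the transition state look roughly midway, and it concluded that the transition state would be central.

Now the calculation, beginning with the height of the climb. Unless something else is named, an energy here is an electronic energy at ωB97M-V/def2-TZVP on geometries from B3LYP-D3(BJ)/def2-SVP in the gas phase, and a barrier is counted from the separated molecules. The geometry calculation itself has a barrier of 51.3 kcal/mol in electronic energy above the separated molecules at B3LYP-D3(BJ)/def2-SVP in the gas phase. The figure to judge by is a barrier of 54.7 kcal/mol in electronic energy above the separated molecules at ωB97M-V/def2-TZVP//B3LYP-D3(BJ)/def2-SVP in the gas phase. The blind forecast of 58.0 kcal/mol for the barrier in electronic energy above the separated molecules at ωB97M-V/def2-TZVP//B3LYP-D3(BJ)/def2-SVP in the gas phase lies 3.3 kcal/mol over the calculated value.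

Where does that climb go? Each partner has to be bent out of its resting shape: the electronic distortion energy of partner A at B3LYP-D3(BJ)/def2-SVP in the gas phase, 19.9 kcal/mol, is smaller than that of partner B, 28.4 kcal/mol. Once distorted, the two partners meet with an electronic interaction energy of 2.9 kcal/mol between the two distorted partners at the transition state at B3LYP-D3(BJ)/def2-SVP in the gas phase.

Next, the saddle point itself, where C5, C8, Ha and Hb form a ring of four atoms. The breaking bond starts from an Hb-Ha distance of 0.76 Å at the reactant end of the path and then shows an Hb-Ha distance of 1.05 Å at the transition state. On the C5 side the path ends with a C5-Hb distance of 1.10 Å at the product end of the path, and the saddle point has a C5-Hb distance of 1.66 Å at the transition state. The forecast of 1.58 Å for C5-Hb is 0.08 Å shorter than the calculated value and counts as a hit. The C8 side closes with a C8-Ha distance of 1.12 Å at the product end of the path, coming from a C8-Ha distance of 1.33 Å at the transition state. The forecast of 1.45 Å for C8-Ha is 0.12 Å longer than the calculated value.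

Now charge and bonding at that same point. By bond order is meant the Wiberg bond order in the IAO basis, by charge the IAO charge, at B3LYP-D3(BJ)/def2-SVP. Between the two molecules, partner A has given up 0.30 e of charge at the transition state, and partner B has taken up 0.30 e of charge at the transition state. The saddle point carries a C5-Hb bond order of 0.25 at the transition state, a C8-Ha bond order of 0.51 and an Hb-Ha bond order of 0.27. The carbon-carbon bond stands at a C5-C8 bond order of 1.33.

Last question: how far has each bond come? C5-Hb has made 27% of its change in bond order, and C8-Ha has made 57% of its change in bond order. Hb-Ha has made 72% of its change in bond order. On average the three forming and breaking bonds stand at 52% of their change in bond order. The blind forecast that the transition state would be central holds: the transition state is central.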